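The forecaster thought first of a four-membered ring coming apart into two unsaturated fragments. The reactant `C[C@H]1COC1=O`, with labels `C[C@@H:1]1[C:4](=O)[O:3][CH2:9]1`, holds C1, C4, O3 and C9 in that ring, with a methyl group on C1 and the carbonyl oxygen on C4. In the step considered, C1-C9 breaks and O3-C4 breaks, and the fragments `C[CH:1]=[C:4]=O` and `[CH2:9]=[O:3]` are left. The drawn structures show that C1-C4 rises to a double bond, and C9-O3 rises to a double bond as well. No bond between previously unbonded atoms appears.

The forecaster reasoned that the transition state would have to be reached mainly by stretching. It expected whatever stabilisation there is to come from the partial double bonds that emerge as the fragments part. The forecaster argued that a stretched C1-C9 would let charge separate into an enolate-like fragment and an oxocarbenium-like fragment at C9 supported by O3. In the forecaster's view, a stretched O3-C4 would instead need an acylium-like centre at C4 beside an alkoxide at O3, and it judged that arrangement the less comfortable one. The forecaster concluded that C1-C9 should be the more elongated of the two at the saddle point, while O3-C4 should be elongated but still partly bonded. On the energy, the forecaster reasoned that two sigma bonds would be traded for two pi bonds in an uphill fragmentation, and it expected a fully synchronous route to be closed. It therefore expected a high barrier. The forecaster pictured bonds stretched past the midpoint yet fragments still unseparated, and its guess for the position of the transition state was central.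

The calculated geometry starts from C1-C9 measuring 1.54 Å at the reactant end of the path and O3-C4 measuring 1.37 Å. At the saddle point, where the reacting atoms form a ring of four atoms, the calculation gives C1-C9 at 2.30 Å and O3-C4 at 1.83 Å at the transition state. For the electronic side a convention is needed: by bond order is meant the Wiberg bond order in the IAO basis, by charge the IAO charge, at B3LYP-D3(BJ)/def2-SVP. The calculation then gives a bond order of 0.33 for C1-C9 at the transition state and a bond order of 0.40 for O3-C4. The two bonds that are kept show a bond order of 1.38 for C1-C4 and a bond order of 1.47 for C9-O3. As a measure of progress, the two breaking bonds have made 65% of their change in bond order on average. On the form of the path, the path has a single stage.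

The question of height remains, and here too a convention comes in: unless something else is named, an energy here is an electronic energy at ωB97M-V/def2-TZVP on geometries from B3LYP-D3(BJ)/def2-SVP in the gas phase, and a barrier is counted from the minimum at the reactant end of the path. The calculation gives a 60.7 kcal/mol barrier in electronic energy above the minimum at the reactant end of the path at ωB97M-V/def2-TZVP//B3LYP-D3(BJ)/def2-SVP in the gas phase. Across the whole step it gives a reaction energy of 34.5 kcal/mol in electronic energy between the minima at the two ends of the path at ωB97M-V/def2-TZVP//B3LYP-D3(BJ)/def2-SVP in the gas phase.

The guesses can now be taken one at a time. For the ring carbon-carbon bond, the blind forecast of 2.20 Å for C1-C9 at the transition state came out 0.10 Å too short, which counts as a hit. For the ester carbon-oxygen bond, the forecast of 1.82 Å for O3-C4 came out 0.01 Å too short, which counts as a hit. On the height of the step, the blind forecast of 57.0 kcal/mol for the barrier in electronic energy above the minimum at the reactant end of the path at ωB97M-V/def2-TZVP//B3LYP-D3(BJ)/def2-SVP in the gas phase came out 3.7 kcal/mol too low. On the position along the path, the blind forecast that the transition state would be central does not hold: this is a late transition state.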